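`C[C:8](=[O:5])[CH:3]=[C:6]=[O:1].C1CC1[C:2]#[CH:4]>>C[c:8]1[o:5][c:2](C2CC2)[cH:4][c:6](=[O:1])[cH:3]1`

`C[C:8](=[O:5])[CH:3]=[C:6]=[O:1].FC(F)(F)[C:2]#[CH:4]>>C[c:8]1[o:5][c:2](C(F)(F)F)[cH:4][c:6](=[O:1])[cH:3]1`

The two reactions drawn here belong to one class: read from left to right, each is a [4+2] cycloaddition of an alpha-oxoketene with an alkyne to a 4H-pyran-4-one.

In both reactions the same alpha-oxoketene supplies a chain of four atoms: O5, double-bonded to C8, which bears a methyl group; then C3, which bears one hydrogen; then C6, double-bonded to both C3 and O1. The other partner in each reaction is a terminal alkyne, with a hydrogen on C4 and a triple bond between C2 and C4. Two bonds form, O5-C2 and C6-C4, and the drawing shows no bond breaking. Within the chain, O5-C8 drops to a single bond, C8-C3 rises to a double bond, and C3-C6 drops to a single bond. C2 and C4 remain joined by a double bond in the product. One group is changed, and it sits on C2, an atom that gains a bond: the cyclopropyl member carries a cyclopropyl group there, the trifluoromethyl member a trifluoromethyl group. Neither group has a bond that forms or breaks. Each product is a six-membered ring of five carbons and one oxygen, with a carbonyl group opposite that oxygen. In both products, O5 lies between C8, with its methyl group, and C2, with the changed group.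

For either member a barrier is the height above the separated molecules; the geometries come from B3LYP-D3(BJ)/def2-SVP for both levels; all barriers here are electronic energies in the gas phase; gaps of 1.0 kcal/mol or less are left uncalled.

At M06-2X/def2-TZVP the barrier is 18.0 kcal/mol for the cyclopropyl member and 23.7 kcal/mol for the trifluoromethyl member; the cyclopropyl member's is the lower by 5.7 kcal/mol.

For the cyclopropyl member the barrier at ωB97M-V/def2-TZVP is 17.8 kcal/mol, for the trifluoromethyl member it is 22.7 kcal/mol; between the two lies a gap of 4.9 kcal/mol, the cyclopropyl member being the lower.

The barriers move by -0.2 kcal/mol for the cyclopropyl member and by -1.0 kcal/mol for the trifluoromethyl member between M06-2X/def2-TZVP and ωB97M-V/def2-TZVP; with its sign, as the trifluoromethyl member's barrier less the cyclopropyl member's, the gap reads +5.7 kcal/mol and then +4.9 kcal/mol: a move of 0.8 kcal/mol.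

Over 333 counted pairs, made of 229 reactions of this class, a single barrier moves by a median of 0.9 kcal/mol, the gap of a pair by a median of 0.3 kcal/mol, signs left aside; eight of ten gaps keep within 0.5 kcal/mol; the order that is called at M06-2X/def2-TZVP, in 231 pairs, stands at ωB97M-V/def2-TZVP in 212, is turned round in none and is too close to call in 19; the count holds this pair too.

Turning to a further pair of the class, the gap at M06-2X/def2-TZVP carries over to ωB97M-V/def2-TZVP as it is, within 0.5 kcal/mol in eight cases of ten; a barrier by itself moves by 0.9 kcal/mol in the median, at least twice as far as a gap (0.3 kcal/mol); what is counted is how the change of level carries through a pair, not the error of either level.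

This pair's own move of the gap, 0.8 kcal/mol, lies beyond the 0.5 kcal/mol of eight in ten; the cyclopropyl member has the lower barrier at M06-2X/def2-TZVP and at ωB97M-V/def2-TZVP alike: the order holds.

How often such an estimate holds was counted on some computed cases of the class; for further cases it may hold less often.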